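Reacting atoms and what sits on them, straight from the drawing: `C[S@@:8](=[O:4])[C:2](C)(CCC(=O)C(F)(F)F)[CH3:3]>>C[S:8][OH:4].C[C:2](CCC(=O)C(F)(F)F)=[CH2:3]`. The step drawn here, read from left to right, is a sulfoxide syn elimination. In the reactant, `C[S@@:8](=[O:4])[C:2](C)(CCC(=O)C(F)(F)F)[CH3:3]`, S8 carries a methyl group and O4, and it is a stereocentre as drawn. Its third substituent is C2, which also holds two methyl groups and a chain of two methylene units. That chain ends in a ketone whose carbonyl carbon bears a trifluoromethyl group. C3 is the carbon of one of the two methyl groups on C2, and H3 is one of its three hydrogens. H3 passes from C3 to O4: H3-C3 breaks and H3-O4 forms. C2-S8 breaks as well, which splits the reactant into two molecules, and C3-C2 rises to a double bond while S8-O4 drops to a single bond. One product, `C[S:8][OH:4]`, has S8 bearing the methyl group and O4, with the former H3 now on O4. The other, `[CH2:3]=[C:2](C)CCC(=O)C(F)(F)F`, is an alkene with C3 as its methylene end and C2 bearing a methyl group and the ketone chain. The barriers told here are electronic energies, all at B3LYP-D3(BJ)/def2-SVP; every barrier is taken from the reactant at its lowest located minimum; the structures are the gas-phase ones throughout, and a solvent model is laid on them in single-point calculations. This step has a barrier of 24.0 kcal/mol in a conductor-like polarizable continuum model of acetonitrile and one of 23.4 kcal/mol in the SMD (solvation model based on density) continuum model of acetonitrile, a shift of -0.6 kcal/mol with the change of model. Looking at all 117 counted steps of this class, eight of ten shifts lie from -1.0 kcal/mol to -0.4 kcal/mol, around a median of -0.7 kcal/mol; this step, itself counted, lies within that span. Where a further step of this class comes in, take 0.7 kcal/mol off its barrier in the conductor-like model of acetonitrile to estimate the one in the SMD model of acetonitrile; that estimate has a margin of 0.3 kcal/mol (so far does the span reach from its median); that margin is on the change of model alone. This step's barrier by the rule is 24.0 kcal/mol less 0.7 kcal/mol, which is 23.3 kcal/mol, and the calculation in the SMD model of acetonitrile has 23.4 kcal/mol, and that leaves 0.1 kcal/mol, inside the margin; without the 0.7 kcal/mol of the rule the gap is 0.6 kcal/mol. On the same geometries the more reliable ωB97M-V/def2-TZVP puts this step's gas-phase barrier 12.3 kcal/mol higher than B3LYP-D3(BJ)/def2-SVP does.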